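`COc1ccc([C:9]2=[CH:2][C@@H:7](C)[C:4](=[O:8])[CH2:1]2)cc1`

Today's case turns on two bonds, C7-C4 and C1-C4, and you can find both in the reaction as drawn: `COc1ccc([C:9]2=[CH:2][C@@H:7](C)[C:4](=[O:8])[CH2:1]2)cc1>>COc1ccc([C:9](/[CH:2]=[CH:7]\C)=[CH2:1])cc1.[C-:4]#[O+:8]`.

As drawn, from left to right, this step is a cheletropic loss of carbon monoxide from a cyclic ketone to a diene.

What is the reactant? You have a five-membered ring of C9, C2, C7, C4 and C1. C4 is the carbonyl carbon, double-bonded to O8, and it stands between C7 and C1, joined to each by a single bond. What stands at those two neighbours? C1 is a methylene carbon with two hydrogens, and it is joined to C9. C7 is a stereocentre with one hydrogen and a methyl group, and it is joined to C2. The one carbon-carbon double bond of the ring lies between C9 and C2. C2 bears one hydrogen, and C9 bears an aryl ring: a benzene ring with a methoxy group para to C9.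

What has to change? C7-C4 breaks and C1-C4 breaks, in the same step as drawn. C4 and O8 then stand apart as carbon monoxide: C4-O8 rises to a triple bond, drawn with a formal negative charge on C4 and a formal positive charge on O8.

And the other product? The five-membered ring is open. C7-C2 rises to a double bond, C9-C1 rises to a double bond, and C2-C9 drops to a single bond. You now have a methylene end at C1, and the stereocentre at C7 is gone. The double bond between C7 and C2 is drawn cis, with C9 and the methyl group on the same side.

In this class one molecule passes through the saddle point; level, geometries and harmonic frequencies: B3LYP-D3(BJ)/def2-SVP, gas phase; both barriers count from the reactant at its lowest located minimum.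

Zero-point energy is what a molecule's vibrations keep at absolute zero; a barrier takes in its change from starting point to saddle point.

In electronic energy 58.1 kcal/mol, with zero-point energy 55.5 kcal/mol: this reaction's correction comes to -2.6 kcal/mol.

In the 383 reactions counted for this class the median correction is -2.5 kcal/mol, four in five from -2.8 kcal/mol to -2.3 kcal/mol.

For a further reaction of the class: its electronic barrier less 2.5 kcal/mol, margin 0.3 kcal/mol: enough in at least four of five counted reactions.

Here: 58.1 kcal/mol less 2.5 kcal/mol leaves 55.6 kcal/mol, against 55.5 kcal/mol computed: 0.1 kcal/mol apart, inside the margin.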